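The forecaster could see the drawn structures, the bonds that change, the level and the medium, and it could see no number from the calculation. The reaction as drawn is `C[C@@H:7]([O:3][CH:9]=[CH2:4])[C:1]#[C:8]c1ccc(C#N)cc1>>C[CH:7]=[C:1]=[C:8](c1ccc(C#N)cc1)[CH2:4][CH:9]=[O:3]`.

As drawn, from left to right, this step is a propargyl Claisen-type [3,3]-sigmatropic rearrangement to an allene.

In the computed transition state, the group on the carbon losing its bond to oxygen is pseudo-equatorial: seen along the breaking bond, it lies farther than that carbon's hydrogen from the carbon beyond the oxygen; the pseudo-axial arrangement was not computed, so this barrier is that of the pseudo-equatorial arrangement alone and is not shown to be the reaction's lowest.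

Walk along the starting ether as a chemist would. C7 carries a methyl group and a hydrogen, and it is bonded to O3 on one side and to the alkyne carbon C1 on the other. O3 leads on to the vinyl group, which is C9 and its terminal carbon C4. The far alkyne carbon C8 carries the aryl ring, and that ring has a cyano group para to the alkyne. One bond forms and one breaks: C4-C8 forms and O3-C7 breaks. The other bonds of the chain shift to suit. C9-O3 rises to a double bond, and this is the aldehyde of the product. C4-C9 drops to a single bond. C7-C1 rises to a double bond, and C1-C8 goes from triple to double as drawn. C7, C1 and C8 make up the allene. The reacting atoms O3, C9, C4, C8, C1 and C7 form a ring of six at the transition state.

The forecaster reasoned that the straight alkyne would make this ring awkward to close. It thought the allene product would supply limited driving force. Both points should push the barrier upward. It assumed that nothing around the molecule would ease a polarised transition state. The forecaster expected the methyl group on C7 to help the breaking end by supporting positive character there. It expected the cyano-bearing aryl ring on C8 to spread negative character and speed the step slightly. The forecaster judged that these two groups would trim the barrier a little.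

The forecaster reasoned that bond breaking would run ahead of bond making. It expected O3-C7 to be well stretched at the transition state, while C4-C8 would still be long. It thought the side-on approach to a linear carbon would keep C4-C8 somewhat longer than with an alkene partner. It judged that advanced breaking and unadvanced making would put the transition state roughly midway. The forecaster concluded that the position would be central.

Now for the calculation. What follows is electronic energy at ωB97M-V/def2-TZVP on geometries from B3LYP-D3(BJ)/def2-SVP in the gas phase wherever nothing else is named, with each barrier counted from the minimum at the reactant end of the path.

For this ether the climb comes to a 32.2 kcal/mol barrier in electronic energy above the minimum at the reactant end of the path at ωB97M-V/def2-TZVP//B3LYP-D3(BJ)/def2-SVP in the gas phase. The blind forecast of 27.0 kcal/mol for the barrier in electronic energy above the minimum at the reactant end of the path at ωB97M-V/def2-TZVP//B3LYP-D3(BJ)/def2-SVP in the gas phase lies 5.2 kcal/mol under the calculated value.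

Across the whole step the calculation sets a -19.4 kcal/mol reaction energy in electronic energy between the minima at the two ends of the path at ωB97M-V/def2-TZVP//B3LYP-D3(BJ)/def2-SVP in the gas phase.

Next come the two bonds that the step is about. The optimised structure has C4-C8 measuring 2.30 Å at the transition state. The forecast of 2.25 Å for C4-C8 is 0.05 Å shorter than the calculated value and counts as a hit. At the other end of the path sits C4-C8 measuring 1.52 Å at the product end of the path.

The starting ether has O3-C7 measuring 1.43 Å at the reactant end of the path, and its transition state has O3-C7 measuring 1.89 Å at the transition state. The forecast of 1.95 Å for O3-C7 is 0.06 Å longer than the calculated value and counts as a hit.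

A word on the yardstick for the next stretch: by bond order is meant the Wiberg bond order in the IAO basis, by charge the IAO charge, at B3LYP-D3(BJ)/def2-SVP. The structure shows C4-C8 with a bond order of 0.28 at the transition state and O3-C7 with a bond order of 0.43. Around the rest of the ring stand C9-O3 with a bond order of 1.38 and C7-C1 with a bond order of 1.36. The remaining two are C4-C9 with a bond order of 1.52 and C1-C8 with a bond order of 2.36.

On progress, C4-C8 has made 29% of its change in bond order, and O3-C7 has made 53% of its change in bond order. The calculation also reports a synchronicity of 0.70 at the transition state, and the two forming and breaking bonds have made 41% of their change in bond order on average at the transition state. Along the path the bonds change in one stage. The blind forecast that the transition state would be central holds: the saddle point is central.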